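What could the forecaster see? It could see the structures and the bonds that change. It could see no number of the calculation. I start from the same place.

The step as drawn is `C1COC([S@@+:4]([CH2-:9])[CH2:8][CH3:6])O1>>C1COC([S:4][CH3:9])O1.[CH2:8]=[CH2:6]`.

The step drawn here, read from left to right, is an alpha',beta elimination of a free sulfonium ylide over five centres, the ylide carbon taking the beta hydrogen, giving an alkene and a sulfide.

I read the drawing. S4 carries a formal positive charge. C9, bonded to S4, carries a formal negative charge. C8 and C6 make up the ethyl group on S4, and H6 is bonded to C6. The other substituent on S4 is a ring carbon between two oxygens. None of the ring bonds changes. H6-C9 forms. H6-C6 breaks. C8-S4 breaks. C6-C8 rises to a double bond.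

Now the forecast. The forecaster pictured C9 as an internal base reaching over to H6. The forecaster reasoned that C8-S4 would let go in the same motion. It expected the charge separation to collapse into neutral products. The forecaster inferred that the step should run strongly downhill. That should place the saddle toward the reactant. A proton transfer should be fairly advanced at the saddle, though. The forecaster concluded that the transition state should be central. It expected H6 to stand roughly midway in its transfer, a little beyond its normal distance from C6. C8-S4 should be stretched well beyond its normal length and still be bonded. Ethylene should bring no extra stabilisation of the new double bond. The forecaster reasoned its way from there to a figure for the barrier.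

I turn to the computed structures and take H6-C6 now. The calculation starts from H6-C6 measuring 1.10 Å at the reactant end of the path. The path then reaches H6-C6 measuring 1.23 Å at the transition state. The forecast of 1.35 Å for H6-C6 came out 0.12 Å too long.

On to the sulfur bond. The path begins with C8-S4 measuring 1.86 Å at the reactant end of the path and arrives at C8-S4 measuring 2.32 Å at the transition state. The forecast of 2.30 Å for C8-S4 came out 0.02 Å too short, which counts as a hit.

Next I look at the bond that forms. The transition state has H6-C9 measuring 1.68 Å, and the product side has H6-C9 measuring 1.10 Å at the product end of the path. The same saddle point has an angle H6-C6-C8-S4 of -2° at the transition state.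

Lengths alone leave me short, so I want bond orders and charges. Bond orders are Wiberg bond orders in the IAO basis and charges are IAO charges, at B3LYP-D3(BJ)/def2-SVP. For the two breaking bonds the transition state carries a bond order of 0.66 for H6-C6 at the transition state and a bond order of 0.44 for C8-S4. The other two bonds carry a bond order of 0.29 for H6-C9 and a bond order of 1.27 for C6-C8. On sulfur the calculation has S4 with a charge of 0.65 e at the reactant end of the path, then S4 with a charge of 0.38 e at the transition state. On the ylide carbon it has C9 with a charge of -0.81 e at the reactant end of the path, then C9 with a charge of -0.64 e at the transition state.

How far has each bond come? H6-C9 stands at 29% of its change in bond order, and H6-C6 stands at 30% of its change in bond order. In the sulfur bond, C8-S4 stands at 49% of its change in bond order. On average the three forming and breaking bonds stand at 36% of their change in bond order. Along the path the bonds change in one stage, with a synchronicity of 0.82 at the transition state. On the look of the transition state, the blind forecast that the transition state would be central does not hold: the transition state is early.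

Energies remain. Unless something else is named, an energy here is an electronic energy with zero-point energy at ωB97M-V/def2-TZVP on geometries from B3LYP-D3(BJ)/def2-SVP in the gas phase, and a barrier is counted from the reactant at its lowest located minimum. The step as a whole has a reaction energy in electronic energy with zero-point energy between the separate, relaxed molecules of the two sides at ωB97M-V/def2-TZVP//B3LYP-D3(BJ)/def2-SVP in the gas phase that comes to -27.6 kcal/mol. I check the medium once. Going from the gas phase to the SMD (solvation model based on density) continuum model of acetonitrile at B3LYP-D3(BJ)/def2-SVP, in electronic energy, moves the barrier, counted from the reactant at its lowest located minimum, by 0.3 kcal/mol, which counts as about the same.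

Now the climb itself. With the saddle point and the minima on both sides kept as optimised at B3LYP-D3(BJ)/def2-SVP, the barrier in electronic energy with zero-point energy above the reactant at its lowest located minimum in the gas phase comes to 10.7 kcal/mol at B3LYP-D3(BJ)/def2-SVP, 13.9 kcal/mol at B3LYP-D3(BJ)/def2-TZVP, 17.9 kcal/mol at M06-2X/def2-TZVP, 18.3 kcal/mol at ωB97X-D/def2-TZVP and 18.6 kcal/mol at ωB97M-V/def2-TZVP. The blind forecast of 22.0 kcal/mol for the barrier in electronic energy with zero-point energy above the reactant at its lowest located minimum at ωB97M-V/def2-TZVP//B3LYP-D3(BJ)/def2-SVP in the gas phase came out 3.4 kcal/mol too high.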